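Start with the starting material as drawn, `C/[CH:6]=[CH:9]/[CH2:4][O:3]/[CH:1]=[CH:7]\C(N)=O`. C6 carries a methyl group and is double-bonded to C9. C9 is bonded to the methylene carbon C4, and C4 to the ether oxygen O3. On the other side of O3 stands C1, double-bonded to C7, and C7 carries the amide group, drawn cis to the oxygen. That makes a chain of six atoms from C6 to C7. Its two ends are the only chain atoms that carry a substituent, and they are also the two atoms that must bond.

Joining them closes a ring of six atoms at the transition state. C7-C6 forms and O3-C4 breaks. C1-O3 rises to a double bond, C4-C9 rises to a double bond, C7-C1 drops to a single bond and C9-C6 drops to a single bond. The whole change is `C/[CH:6]=[CH:9]/[CH2:4][O:3]/[CH:1]=[CH:7]\C(N)=O>>C[C@H:6]([CH:9]=[CH2:4])[C@@H:7](C(N)=O)[CH:1]=[O:3]`. The product has an aldehyde at C1, keeps the amide on C7, and has a vinyl group beside the methyl on C6.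

Both paths make and break the same bonds, so the fork lies in the shape of the transition state. One path goes through a chair, the other through a boat, and in both the amide carbonyl group is s-trans to the C7-C1 double bond. The chair gives `[CH2:4]=[CH:9][C@@H:6](C)[C@H:7]([CH:1]=[O:3])C(N)=O` and the boat gives `[CH2:4]=[CH:9][C@H:6](C)[C@H:7]([CH:1]=[O:3])C(N)=O`. As drawn, these two products share their configuration at C7 and are opposite at C6.

What would one expect from the structures alone? The forecaster reasoned that the chair would be the natural low-energy arrangement, with the two developing partial double bonds staggered. The forecaster mistakenly thought that the methyl on C6 and the amide on C7 could both point outward there, though the amide, being cis to the oxygen, must be pseudo-axial in the chair. The forecaster reasoned that the boat would force the two ends of the ring to eclipse. The forecaster argued that the open chain would offer nothing to rescue the boat, with no ring or tether to pull the ends together. The forecaster mistakenly took the methyl to be set against the planar amide in the boat, where it really faces the hydrogen on C7, and on that premise expected a further penalty to the boat. The forecaster expected that the chair transition state would lie clearly below the boat, with the gap perhaps slightly enlarged by the amide.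

What follows is electronic energy at ωB97M-V/def2-TZVP on geometries from B3LYP-D3(BJ)/def2-SVP in the gas phase wherever nothing else is named, with each barrier counted from the reactant at its lowest located minimum. On the order of the two paths, the blind forecast that the chair path would have the lower barrier holds: the barrier in electronic energy above the reactant at its lowest located minimum at ωB97M-V/def2-TZVP//B3LYP-D3(BJ)/def2-SVP in the gas phase on the chair path, 26.6 kcal/mol, is lower than that on the boat path, 30.6 kcal/mol. The blind forecast of 5.0 kcal/mol for the gap by which the chair path would lie below the other, both barriers taken in electronic energy above the reactant at its lowest located minimum at ωB97M-V/def2-TZVP//B3LYP-D3(BJ)/def2-SVP in the gas phase, came out 1.0 kcal/mol too large, which counts as a hit.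

Side by side, the barrier in electronic energy above the reactant at its lowest located minimum at ωB97M-V/def2-TZVP//B3LYP-D3(BJ)/def2-SVP in the gas phase of the boat path lies 4.0 kcal/mol above that of the chair path. The chair path is favoured over the boat path, of the paths computed.

How do the two products compare in energy? The reaction energy in electronic energy between the separate, relaxed molecules of the two sides at ωB97M-V/def2-TZVP//B3LYP-D3(BJ)/def2-SVP in the gas phase on the chair path, -14.7 kcal/mol, and that on the boat path, -15.1 kcal/mol, are about the same.

Now to the transition states themselves. By bond order is meant the Wiberg bond order in the IAO basis, by charge the IAO charge, at B3LYP-D3(BJ)/def2-SVP. With those terms fixed, the transition state is central in both paths. The two paths are about the same in the mean share of their change in bond order that the two forming and breaking bonds have made, the charge on C7, the charge on O3, the charge on C4 and the charge on C6, all at the transition state.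

Where do the two shapes part? Start with the two bonds named at the outset, the one that forms and the one that breaks. At the chair transition state, O3-C4 is further along than C7-C6, and at the boat transition state, O3-C4 is further along than C7-C6. The synchronicity gives one figure for each path: the synchronicity at the boat transition state, 0.50, is smaller than that at the chair transition state, 0.59.

A final pair of barriers comes from the method used for the geometries: the barrier in electronic energy above the reactant at its lowest located minimum at B3LYP-D3(BJ)/def2-SVP in the gas phase on the chair path, 20.8 kcal/mol, is lower than that on the boat path, 24.4 kcal/mol.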